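`[CH:6]#[N+:7][S-:8].COC(=O)[C:3]#[C:5]C(F)(F)F`

C6-C3 and S8-C5 are the two bonds to be made, and both form in this step; no bond breaks. C6-N7 and C3-C5, each a triple bond as drawn at the start, stay in place as bonds of the new ring, and neither is drawn triple in the product.

One starting molecule is `[CH:6]#[N+:7][S-:8]`, a short chain in which C6 is joined to N7 and N7 to S8. C6 carries a single hydrogen and no other group. N7 bears a formal positive charge and S8 a formal negative charge. C6 and S8 are the two ends of the chain, and N7 in the middle takes on no new partner.

The other molecule is `COC(=O)[C:3]#[C:5]C(F)(F)F`, a carbon-carbon triple bond with a group on each end and no hydrogen on either carbon. C3 bears a methyl ester group, attached through its carbonyl carbon. C5 bears a trifluoromethyl group. Neither group has a bond on the list of those that change.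

The product `COC(=O)[c:3]1[cH:6][n:7][s:8][c:5]1C(F)(F)F` is an isothiazole, a ring of five atoms. Going round it from sulfur, the order is S8, N7, C6, C3, C5, and back to S8. The hydrogen stays on C6. The methyl ester group stays on C3, which stands between C6 and C5. The trifluoromethyl group stays on C5, the ring carbon joined to sulfur. N7 and S8 carry no substituent and no formal charge in the product. Every atom of both starting molecules ends up in this one molecule.

A card of this reaction's class is counted over 39 reactions that we have computed ourselves, each with a path that joins its two ends; each is, as drawn, a 1,3-dipolar cycloaddition of a nitrile sulfide to an alkyne; all of them pair a nitrile sulfide with an internal alkyne, and vary in the group on the nitrile sulfide's carbon and in the group on the beta carbon of the alkynoate. At ωB97M-V/def2-TZVP//B3LYP-D3(BJ)/def2-SVP in the gas phase, all energies are electronic; a barrier counts from the separated molecules. From 2.6 kcal/mol to 9.3 kcal/mol run the middle eight tenths of the card's barriers; the median of all is 5.6 kcal/mol. Tried on its own members, each left out in turn, the median of the others misses the calculated barrier by 2.5 kcal/mol on the mean; 44% of these estimates lie within two kcal/mol. Left out in its turn, this reaction is given 5.9 kcal/mol. The calculation gives a barrier of 3.6 kcal/mol. That lies inside the span of the card's middle eight tenths. The estimate is 2.3 kcal/mol too high; this miss is about as large as the card's mean error, 2.5 kcal/mol. At the saddle point, C6-C3: between 2.30 Å and 2.51 Å in eight of ten of the card's reactions, 2.42 Å by the card's estimate, 2.36 Å in the calculation; S8-C5: between 2.61 Å and 2.88 Å in eight of ten of the card's reactions, 2.70 Å by the card's estimate, 2.77 Å in the calculation. Judged by how far the bond changes have come, the transition state is early.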